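Look at the drawn lactone, `C[C:2]1=[C:7](Br)[CH2:8][C:6](=O)[O:9][CH2:5]1`, and its partner, `C[C:2]1=[C:7](F)[CH2:8][C:6](=O)[O:9][CH2:5]1`. Each is a six-membered ring with a double bond between C2 and C7. C2 carries a methyl group, and C7 carries the halogen: bromine in one member, fluorine in the other. Going round the ring from C7, you meet the methylene C8, the carbonyl carbon C6, the ring oxygen O9 and the methylene C5, which closes back onto C2.

The bromo case runs as `C[C:2]1=[C:7](Br)[CH2:8][C:6](=O)[O:9][CH2:5]1>>C[C:2]([C:7](Br)=[CH2:8])=[CH2:5].O=[C:6]=[O:9]`. The fluoro case is the same step with fluorine on C7. Two bonds break, C8-C6 and C5-O9, and carbon dioxide leaves. C8-C7 rises to a double bond, C2-C5 rises to a double bond, C6-O9 rises to a double bond, and C7-C2 drops to a single bond. The halogen therefore sits on a carbon whose bonds to its ring neighbours change order, right next to C8, the carbon that gives up its bond to C6.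

The forecaster pictured C8 taking on radical-like, slightly negative character as C8-C6 stretched. Bromine should ease that through its polarizable electrons and its carbon-bromine antibonding orbital. Fluorine would repel the growing density with its lone pairs, and it would slightly disfavour loosening C8-C6. The forecaster also expected bromine to unsettle the starting double bond a little more than fluorine. It thought these effects small because the halogen sat as a spectator on an atom breaking no bond. It expected barriers close together, with the bromo member the lower one.

What follows is electronic energy at ωB97M-V/def2-TZVP on geometries from B3LYP-D3(BJ)/def2-SVP in the gas phase wherever nothing else is named, with each barrier counted from the reactant at its lowest located minimum. The blind forecast that the bromo member would have the lower barrier does not hold: the barrier in electronic energy above the reactant at its lowest located minimum at ωB97M-V/def2-TZVP//B3LYP-D3(BJ)/def2-SVP in the gas phase for the fluoro member, 43.4 kcal/mol, is lower than that for the bromo member, 46.8 kcal/mol. On the size of the gap, the blind forecast of 1.0 kcal/mol for the gap by which the bromo member would lie below the other, both barriers taken in electronic energy above the reactant at its lowest located minimum at ωB97M-V/def2-TZVP//B3LYP-D3(BJ)/def2-SVP in the gas phase, came out 4.4 kcal/mol too large. From one member to the other, the barrier in electronic energy above the reactant at its lowest located minimum at ωB97M-V/def2-TZVP//B3LYP-D3(BJ)/def2-SVP in the gas phase of the bromo member lies 3.4 kcal/mol above that of the fluoro member.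

Now to the transition states themselves. By bond order is meant the Wiberg bond order in the IAO basis, at B3LYP-D3(BJ)/def2-SVP. With the halogen beside C8, the bond to ask about is C8-C6, and then C5-O9. At the transition state of the bromo member, C5-O9 is further along than C8-C6, and at the transition state of the fluoro member, C8-C6 is less advanced than C5-O9. As for its place along the path, the transition state is central in both members. Setting the two structures side by side, the two members are about the same in the C8-C6 distance, the C5-O9 distance, the mean share of their change in bond order that the two breaking bonds have made and the synchronicity, all at the transition state.

That leaves the far end of the step, where the diene and carbon dioxide stand apart. There, the reaction energy in electronic energy between the separate, relaxed molecules of the two sides at ωB97M-V/def2-TZVP//B3LYP-D3(BJ)/def2-SVP in the gas phase for the bromo member, 4.0 kcal/mol, is higher than that for the fluoro member, 0.7 kcal/mol. Finally, the barrier in electronic energy above the reactant at its lowest located minimum at B3LYP-D3(BJ)/def2-SVP in the gas phase for the bromo member, 41.3 kcal/mol, is higher than that for the fluoro member, 38.5 kcal/mol.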